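`C[C:7](F)=[C:4]=O.CCC[CH:2]=[O:1]`

Two bonds have to form in this step, C7-C2 and C4-O1. Nothing breaks outright: C7-C4 drops to a single bond, and C2-O1 drops to a single bond. In the ketene `C[C:7](F)=[C:4]=O`, C7 carries the fluorine and the methyl group, and C4 carries the oxygen of the ketene. In butanal, `CCC[CH:2]=[O:1]`, C2 is the carbon of the aldehyde group and O1 is its oxygen. The product `CCC[C@@H:2]1[O:1][C:4](=O)[C@@:7]1(C)F` holds C2, C7, C4 and O1 in a ring of four atoms, and C4 keeps a doubly bonded oxygen outside that ring.

Where was the saddle point of this step found? It and the minima on both sides were optimised at B3LYP-D3(BJ)/def2-SVP, and every other level here is a single point on those geometries.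

What does each change of level do to the barrier of this one saddle point? What follows is electronic energy at B3LYP-D3(BJ)/def2-SVP in the gas phase wherever nothing else is named, with each barrier counted from the separated molecules.

The first single point comes now. In electronic energy in the gas phase, the change from B3LYP-D3(BJ)/def2-SVP to B3LYP/def2-SVP//B3LYP-D3(BJ)/def2-SVP raises the barrier, counted from the separated molecules, by 5.2 kcal/mol.

Three further levels remain, taken one basis set after another. For the first of them, in electronic energy in the gas phase, the change from B3LYP-D3(BJ)/def2-SVP to M06-2X/6-31G(d)//B3LYP-D3(BJ)/def2-SVP raises the barrier, counted from the separated molecules, by 1.8 kcal/mol. For the second, in electronic energy in the gas phase, the change from B3LYP-D3(BJ)/def2-SVP to M06-2X/6-311+G(d,p)//B3LYP-D3(BJ)/def2-SVP raises the barrier, counted from the separated molecules, by 5.1 kcal/mol. And for the third, in electronic energy in the gas phase, the change from B3LYP-D3(BJ)/def2-SVP to M06-2X/def2-TZVP//B3LYP-D3(BJ)/def2-SVP raises the barrier, counted from the separated molecules, by 5.3 kcal/mol.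

How high, then, is the barrier itself at each level? The calculation starts from a barrier in electronic energy above the separated molecules at B3LYP-D3(BJ)/def2-SVP in the gas phase that comes to 15.2 kcal/mol. The first single point has a barrier in electronic energy above the separated molecules at B3LYP/def2-SVP//B3LYP-D3(BJ)/def2-SVP in the gas phase that comes to 20.4 kcal/mol. Next in the same order comes a barrier in electronic energy above the separated molecules at M06-2X/6-31G(d)//B3LYP-D3(BJ)/def2-SVP in the gas phase that comes to 17.0 kcal/mol. Then comes a barrier in electronic energy above the separated molecules at M06-2X/6-311+G(d,p)//B3LYP-D3(BJ)/def2-SVP in the gas phase that comes to 20.3 kcal/mol. The last of the four single points has a barrier in electronic energy above the separated molecules at M06-2X/def2-TZVP//B3LYP-D3(BJ)/def2-SVP in the gas phase that comes to 20.5 kcal/mol.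

One question is left: what energy separates the two starting molecules from the ring at the far end of the step? The geometry's own level has a reaction energy in electronic energy between the separate, relaxed molecules of the two sides at B3LYP-D3(BJ)/def2-SVP in the gas phase that comes to -44.6 kcal/mol. The first single point has a reaction energy in electronic energy between the separate, relaxed molecules of the two sides at B3LYP/def2-SVP//B3LYP-D3(BJ)/def2-SVP in the gas phase that comes to -39.5 kcal/mol. The next gives a reaction energy in electronic energy between the separate, relaxed molecules of the two sides at M06-2X/6-31G(d)//B3LYP-D3(BJ)/def2-SVP in the gas phase that comes to -49.8 kcal/mol. After it stands a reaction energy in electronic energy between the separate, relaxed molecules of the two sides at M06-2X/6-311+G(d,p)//B3LYP-D3(BJ)/def2-SVP in the gas phase that comes to -45.4 kcal/mol. The last entry is a reaction energy in electronic energy between the separate, relaxed molecules of the two sides at M06-2X/def2-TZVP//B3LYP-D3(BJ)/def2-SVP in the gas phase that comes to -44.9 kcal/mol.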